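Read from the carbonyl end, the reactant `CC[C:4](=O)[NH:6][CH:2](N)[O:7]C` holds its four reacting atoms in an open chain, C4, N6, C2 and O7, each joined to the next by a single bond. C4 bears a doubly bonded oxygen and an ethyl group, the two parts of a propanoyl group on N6. N6 bears one hydrogen. C2 bears one hydrogen and an amino group, and with N6 and O7 it is a carbon that carries two nitrogens and one oxygen. O7 bears a methyl group, and the two atoms together form a methoxy group on C2.

The step as drawn is `CC[C:4](=O)[NH:6][CH:2](N)[O:7]C>>[H]/[N:6]=[CH:2]\N.CC[C:4](=O)[O:7]C`. The steps of its class are taken from two public data sets and computed anew: those in which the same pattern of bonds between the same elements forms, breaks and changes in order.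

One molecule gives two, and in the same step one bond forms and two break. The new bond is C4-O7: the methoxy oxygen, with its methyl group, passes from C2 to the carbonyl carbon. N6-C4 breaks, which parts the propanoyl group from N6. C2-O7 breaks as well, and C2-N6 rises to a double bond. The hydrogens on N6 and C2, the amino group on C2 and the ethyl group on C4 stay where they are drawn. The products are the ester `CC[C:4](=O)[O:7]C`, methyl propanoate, in which C4 now bears O7 in place of N6, and `[H]/[N:6]=[CH:2]\N`, formamidine, in which C2 now bears a double bond to N6. At the saddle point the reacting atoms form a ring of four atoms, C4, N6, C2 and O7.

Electronic energies in the gas phase, barriers from the minimum at the reactant end of the path; both levels on geometries from B3LYP-D3(BJ)/def2-SVP. From M06-2X/def2-TZVP to ωB97M-V/def2-TZVP this step's barrier goes from 46.2 kcal/mol to 43.4 kcal/mol: by -2.8 kcal/mol. The class's own record, 143 steps computed alike: a median move of -3.2 kcal/mol, eight of ten from -3.8 kcal/mol to -2.0 kcal/mol: this step lies inside that span. A next step of this class computed alike: its barrier at M06-2X/def2-TZVP plus the class's median, give or take 1.2 kcal/mol, is what to expect at ωB97M-V/def2-TZVP: it held in eight of ten or more of these steps. This step's own sum, 43.0 kcal/mol, misses its barrier at ωB97M-V/def2-TZVP by 0.4 kcal/mol: within the allowance; without the median added the miss is 2.8 kcal/mol; this step is itself among the 143 steps counted.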